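`C[SiH:2](C)[CH2:7][C:1](CC#N)=[O:3]`

Two methylene groups flank the carbonyl carbon C1 of the reactant: on one side C7, which carries the silicon atom Si2, and on the other an unlabelled methylene group that carries the cyano group. The reaction as drawn is `C[SiH:2](C)[CH2:7][C:1](CC#N)=[O:3]>>C[SiH:2](C)[O:3][C:1](CC#N)=[CH2:7]`. As drawn, from left to right, this step is a 1,3-shift of a silyl group from carbon to oxygen.

The reactant is an open-chain ketone with a nitrile at one end of the chain and a silane at the other. Si2 has four substituents: two methyl groups, one hydrogen and C7. C7 bears two hydrogens besides its bonds to Si2 and C1. O3 is bound to C1 alone, by a double bond, and has no hydrogen. The four reacting atoms form an unbranched chain within the molecule, running from Si2 through C7 and C1 to O3, so the silicon and the oxygen are separated by two carbon atoms in the reactant. No atom on either side of the reaction carries a formal charge.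

Four bonds change among these atoms. The Si2-O3 bond forms, and Si2-C7 breaks. C7-C1 rises to a double bond, and C1-O3 drops to a single bond. No hydrogen changes its atom, and the two methyl groups, the hydrogen on silicon, the cyano group and the methylene group that carries it all keep their bonds. The product is a silyl enol ether: O3 now bears the silyl group and links it to C1, and C7 is a terminal methylene group, doubly bonded to C1.

B3LYP-D3(BJ)/def2-SVP, gas phase, for energies, geometries and harmonic frequencies alike; in this class one molecule passes through the saddle point, and both barriers count from the reactant at its lowest located minimum. Vibrations keep half a quantum each even at absolute zero: the zero-point energy; its change on the way to the saddle point goes into the barrier. In electronic energy 36.9 kcal/mol, with zero-point energy 35.8 kcal/mol: this reaction's correction comes to -1.1 kcal/mol. 135 reactions of the class are counted: their median correction is -1.0 kcal/mol, and four of five run from -1.2 kcal/mol to -0.8 kcal/mol. Taking 1.0 kcal/mol off the electronic barrier of each of these reactions gave the one with zero-point energy to within 0.2 kcal/mol in at least four cases in five: the margin to keep. For this reaction the median correction gives 35.9 kcal/mol, the computed barrier 35.8 kcal/mol: a gap of 0.1 kcal/mol, inside the margin.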